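`Cl[c:2]1o[cH:6][cH:3][cH:9]1.COC(OC)[CH:1]=[O:5]`

A chlorine atom sits on C2 and a dimethoxymethyl group sits on C1 in the step `Cl[c:2]1o[cH:6][cH:3][cH:9]1.COC(OC)[CH:1]=[O:5]>>COC(OC)[C@@H:1]1[C@@H:6]2O[C@@:2](Cl)([CH:9]=[CH:3]2)[O:5]1`. C2 and C6 are both bonded to the oxygen of the five-membered ring, and C6 carries a hydrogen where C2 carries the chlorine. C1 is the aldehyde carbon, double-bonded to O5, and the two methoxy groups stand on the carbon next to C1.

Which bonds have to change to reach the product? Two new bonds are needed: C6-C1 forms and C2-O5 forms. C1-O5 drops to a single bond. C3-C9 rises to a double bond, while C6-C3 and C9-C2 each drop to a single bond. In the product, C2 carries the chlorine and two oxygen atoms, the ring oxygen and O5. The step drawn here, read from left to right, is a hetero-Diels-Alder reaction of a diene with a heterodienophile.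

Which structures do the energies belong to? The saddle point and the minima on both sides were optimised at B3LYP-D3(BJ)/def2-SVP. At the saddle point the reacting atoms form a ring of six atoms, and its shape is exo. Every other level named below is a single point on those structures. Here the level is B3LYP-D3(BJ)/def2-SVP in the gas phase, energies are told in electronic energy and a barrier is measured from the separated molecules, save where something else is named.

Two questions are open. How far, and in which direction, does the barrier of this one saddle point shift from level to level? And what does each level give for the reaction energy?

Start with the shifts, and with the level whose name differs from that of the geometry's own level in the basis set alone. Set against B3LYP-D3(BJ)/def2-SVP, B3LYP-D3(BJ)/6-31G(d)//B3LYP-D3(BJ)/def2-SVP moves the barrier, counted from the separated molecules, by 0.9 kcal/mol: the two values count as about the same; both barriers are in electronic energy in the gas phase.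

Now keep the basis set of the geometry's own level and change the name of the method. Set against B3LYP-D3(BJ)/def2-SVP, ωB97X-D/def2-SVP//B3LYP-D3(BJ)/def2-SVP raises the barrier, counted from the separated molecules, by 2.1 kcal/mol; both barriers are in electronic energy in the gas phase.

The remaining level differs from the geometry's own level in both parts of its name. Set against B3LYP-D3(BJ)/def2-SVP, ωB97M-V/def2-TZVP//B3LYP-D3(BJ)/def2-SVP raises the barrier, counted from the separated molecules, by 1.9 kcal/mol; both barriers are in electronic energy in the gas phase.

What, then, are the barriers themselves? Taking the levels in the same order, the calculation opens with a barrier of 17.9 kcal/mol above the separated molecules, in electronic energy at B3LYP-D3(BJ)/def2-SVP in the gas phase. Next stands a barrier of 17.0 kcal/mol above the separated molecules, in electronic energy at B3LYP-D3(BJ)/6-31G(d)//B3LYP-D3(BJ)/def2-SVP in the gas phase. The third value is a barrier of 20.0 kcal/mol above the separated molecules, in electronic energy at ωB97X-D/def2-SVP//B3LYP-D3(BJ)/def2-SVP in the gas phase. The last of the four is a barrier of 19.8 kcal/mol above the separated molecules, in electronic energy at ωB97M-V/def2-TZVP//B3LYP-D3(BJ)/def2-SVP in the gas phase.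

Now the two sides of the step, with the saddle point left aside. How do the separate molecules on the left stand against the product on the right? The geometry's own level gives a reaction energy of -1.5 kcal/mol between the separate, relaxed molecules of the two sides, in electronic energy at B3LYP-D3(BJ)/def2-SVP in the gas phase. With the other basis set comes a reaction energy of -3.0 kcal/mol between the separate, relaxed molecules of the two sides, in electronic energy at B3LYP-D3(BJ)/6-31G(d)//B3LYP-D3(BJ)/def2-SVP in the gas phase. The third entry is a reaction energy of -5.4 kcal/mol between the separate, relaxed molecules of the two sides, in electronic energy at ωB97X-D/def2-SVP//B3LYP-D3(BJ)/def2-SVP in the gas phase. The fourth is a reaction energy of -5.6 kcal/mol between the separate, relaxed molecules of the two sides, in electronic energy at ωB97M-V/def2-TZVP//B3LYP-D3(BJ)/def2-SVP in the gas phase.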